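`c1csc([C:8]#[N+:6][O-:7])c1.CN(C)[C:4]#[C:9]C`

This case starts from a thiophene ring on C8, the carbon end of a nitrile oxide whose chain runs C8, N6, O7. On the partner alkyne, a dimethylamino group sits on C4 and a methyl group sits on C9. As drawn, O7 carries the formal negative charge and N6 the formal positive charge, and the product carries neither. The step reads `c1csc([C:8]#[N+:6][O-:7])c1.CN(C)[C:4]#[C:9]C>>CN(C)[c:4]1[o:7][n:6][c:8](-c2cccs2)[c:9]1C`. The step drawn here, read from left to right, is a 1,3-dipolar cycloaddition of a nitrile oxide to an alkyne.

Reading the two sides against each other, two bonds form, C8-C9 and O7-C4. The carbon with the thiophene ring thus ends up joined to the carbon with the methyl group, and O7 ends up on the carbon with the dimethylamino group. The product as drawn holds a new ring of five atoms. C8-N6 and C9-C4, each drawn triple on the left, are ring bonds on the right, and N6-O7 stands in that ring as well. The thiophene ring, the methyl group and the dimethylamino group are drawn alike on both sides. The drawing gives the two ends of the step; the course between them is a matter for the calculation.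

Unless the sentence names something else, read every energy as electronic energy at B3LYP-D3(BJ)/def2-SVP in the gas phase and every barrier as measured from the complex of the two partners. The bond orders are of Wiberg's kind, in the IAO basis.

Where on the way does the transition state lie? The transition state comes at 15% of the stretch of the path in which the bonds change. The pairs to watch there are C8 with C9 and O7 with C4. The point at 15% of the stretch of the path in which the bonds change has an electronic energy at B3LYP-D3(BJ)/def2-SVP in the gas phase of 14.8 kcal/mol above the complex of the two partners, with 2.17 Å for C8-C9 (bond order 0.29), 2.79 Å for O7-C4 (0.10).

How high is the barrier? The calculation gives a barrier of 14.8 kcal/mol at B3LYP-D3(BJ)/def2-SVP in the gas phase, in electronic energy, above the complex of the two partners. Beside it stands a barrier of 17.6 kcal/mol at ωB97M-V/def2-TZVP//B3LYP-D3(BJ)/def2-SVP in the gas phase, in electronic energy, above the complex of the two partners.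

How far have the bond changes come at the transition state? Judged by how far the bond changes have come at the transition state, 16% on average (under 40% early, over 60% late), the transition state is early; the per cent of the stretch says where it lies on the way, which is another measure.

Do the two new bonds change together or one after the other? Along the path C8-C9 changes before O7-C4. At what places along the stretch does each bond reach its midpoint? C8-C9 is half changed at 30% of the stretch of the path in which the bonds change; O7-C4 is half changed at 72% of that stretch. In the calculation, the path runs in one stage.

Then C8-C9 and O7-C4 are the bonds to read again. The point at 98% of the stretch of the path in which the bonds change has an electronic energy at B3LYP-D3(BJ)/def2-SVP in the gas phase of 60.6 kcal/mol below the complex of the two partners, with 1.45 Å for C8-C9 (bond order 1.17), 1.44 Å for O7-C4 (1.01). The path goes on beyond the point at 98% of that stretch: the energy there is still 13.1 kcal/mol above the minimum at the product end of the path. For the step as drawn, the calculation finds a reaction energy of -73.7 kcal/mol at B3LYP-D3(BJ)/def2-SVP in the gas phase, in electronic energy, between the minima at the two ends of the path.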